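The bonds that have to be made and broken are read from `COC(=O)[C:3]#[N+:1][S-:6].CO[C:5]1=[CH:4]CCC1=O>>COC(=O)[C:3]1=[N:1][S:6][C@@H:4]2CCC(=O)[C@:5]12OC`. C3-C5 and S6-C4 are the two bonds that form. No bond breaks outright: C3-N1 drops from a triple to a double bond, and C5-C4 drops to a single bond. The left-hand partner, `COC(=O)[C:3]#[N+:1][S-:6]`, is a nitrile sulfide, a chain of three atoms, C3, N1 and S6, with a formal positive charge on N1 and a formal negative charge on S6. C3 carries the ester group. The two chain ends, C3 and S6, are the atoms that take up new bonds, and N1 in the middle takes up none. The right-hand partner, `CO[C:5]1=[CH:4]CCC1=O`, is a five-membered ring ketone with one carbon-carbon double bond, C5-C4. C5 carries a methoxy group and is bonded directly to the ketone carbon; C4 carries one hydrogen and is bonded to a ring methylene. The labels fix the pairing: the ester-bearing C3 attaches to the methoxy-bearing C5, and S6 attaches to C4, the carbon with the hydrogen. Five atoms, C3, N1, S6, C4 and C5, then make up a new five-membered ring in `COC(=O)[C:3]1=[N:1][S:6][C@@H:4]2CCC(=O)[C@:5]12OC`, and this ring shares C4 and C5 with the original ring, which keeps its ketone. In the product, the neighbours of C5 are C3, C4, the ketone carbon and the methoxy oxygen, while C4 keeps its hydrogen and has S6, C5 and the ring methylene as neighbours. N1 and S6 carry no formal charge there, and the nitrogen-sulfur bond of the partner persists. The ester group, the methoxy group and the ketone pass through unchanged. What the structures leave open is the height of the saddle point between these partners and this product.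

Each number in a solvent rests on single points at the gas-phase geometries, in electronic energy at B3LYP-D3(BJ)/def2-SVP, and is set against the gas phase; the barrier is counted from the complex of the two partners; up to 0.5 kcal/mol counts as about the same. The saddle point belongs to the step that joins C3 to C5 and S6 to C4. The calculation finds a barrier of 15.2 kcal/mol in the gas phase. For acetonitrile, the conductor-like model lowers the barrier by 0.4 kcal/mol; SMD raises it by 0.4 kcal/mol: both count as about the same as in the gas phase. For toluene, the conductor-like model lowers the barrier by 0.2 kcal/mol; SMD raises it by 0.7 kcal/mol: the first counts as about the same as in the gas phase. In the conductor-like model the barrier comes out about the same in acetonitrile and in toluene: 0.2 kcal/mol apart. The charges are IAO charges. The labelled atoms are C3, N1 and S6 of the ester-bearing chain and C4 and C5 of the ring double bond; at them C3-C5 and S6-C4 form, C3-N1 drops to a double bond and C5-C4 drops to a single bond. At the transition state the labelled atoms bear 0.23 e more charge, signs aside, than at the reactant end of the path. In every 100 steps computed alike whose labelled atoms bear over 0.10 e more charge, signs aside, at the transition state, acetonitrile in the conductor-like model lowers the barrier in 64, raises it in 16 and leaves it about the same in 20: this step belongs to the 20 with about the same barrier; in SMD acetonitrile leaves this step's barrier about the same.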